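Notes to self on this step. The forecaster saw the structures, the bonds that change, the level, the medium and what was asked. It saw no number from the calculation: no energy, no distance, no bond order.

The reaction as drawn: `C[c:8]1c(=O)o[cH:1][cH:4][cH:2]1.CO[C:6]#[CH:9]>>CO[C:6]1=[CH:9][C@H:1]2OC(=O)[C@:8]1(C)[CH:2]=[CH:4]2`. As drawn, from left to right, this step is a Diels-Alder reaction of a 2-pyrone with an alkyne. Partner A is `C[c:8]1[cH:2][cH:4][cH:1]oc1=O`, which bears C1, C2, C4 and C8, and partner B is `[CH:9]#[C:6]OC`, which bears C6 and C9.

Reading the drawing first. Partner A is a six-membered ring with one ring oxygen and a carbonyl carbon bonded to that oxygen. Going round it from the oxygen, there is C1, then C4, then C2, then C8, which carries the methyl group, and then the carbonyl carbon. C1 and C8 are the two ends of the four-carbon stretch C1, C4, C2, C8. In partner B, C6 carries the methoxy group and C9 carries a hydrogen. Two bonds form, C8-C6 and C1-C9. The product drawing has a double bond at C6-C9 and another at C2-C4.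

Now the forecaster's line of thought. It reasoned that the ester group would drain electron density from the pyrone and that the methoxy group would push density into the alkyne. The forecaster inferred that C1 should be the most electrophilic end of partner A and that C9 should be the nucleophilic end of partner B. The forecaster concluded that the strongest orbital interaction should lie between C1 and C9, so that bond should be the shorter one at the transition state. The forecaster reasoned that two substituted carbons should match less well, and it expected C8-C6 to be clearly longer at the transition state.

On the energy, the forecaster thought that the bending of the linear alkyne and its strong triple bond should make the reaction slower than one of an alkene. It reasoned that disrupting the delocalized pyrone ring should add a further penalty, and it expected the two substituents to offset part of the cost. The forecaster assumed that bringing two molecules together should also count in the free energy. For the look of the transition state, the forecaster pictured one bond substantially formed and the other only beginning. It judged that the ring system should stand roughly midway toward the product skeleton, and it expected a central transition state.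

Now to the calculation. The saddle point carries a single imaginary frequency of 502i cm-1, and the path has a single stage.

How long are the two forming bonds there? For C1-C9, the optimised structure has a C1-C9 distance of 2.11 Å at the transition state. The forecast of 2.12 Å for C1-C9 is 0.01 Å longer than the calculated value and counts as a hit. The other forming bond has a C8-C6 distance of 2.44 Å. The forecast of 2.58 Å for C8-C6 is 0.14 Å longer than the calculated value and counts as a hit. For scale, compare a C1-C9 distance of 1.51 Å at the product end of the path and a C8-C6 distance of 1.53 Å.

Energies next. Barriers are counted from the separated molecules; unless something else is named they are given in free energy (harmonic, 1 M), in the gas phase, at ωB97M-V/def2-TZVP//B3LYP-D3(BJ)/def2-SVP. Over the whole step the calculation has a -32.1 kcal/mol reaction energy in free energy (harmonic, 1 M) between the separate, relaxed molecules of the two sides at ωB97M-V/def2-TZVP//B3LYP-D3(BJ)/def2-SVP in the gas phase. A check on the medium comes from two continuum treatments. With the first, going from the gas phase to a conductor-like polarizable continuum model of acetonitrile at B3LYP-D3(BJ)/def2-SVP, in electronic energy, raises the barrier, counted from the separated molecules, by 1.2 kcal/mol. With the second, going from the gas phase to the SMD (solvation model based on density) continuum model of toluene at B3LYP-D3(BJ)/def2-SVP, in electronic energy, moves the barrier, counted from the separated molecules, by 0.3 kcal/mol, which counts as about the same. And how high is the climb itself? The barrier in free energy (harmonic, 1 M) above the separated molecules in the gas phase, always with the saddle point and the minima on both sides as optimised at B3LYP-D3(BJ)/def2-SVP, comes to 28.5 kcal/mol at B3LYP-D3(BJ)/def2-SVP, 31.9 kcal/mol at M06-2X/6-311+G(d,p), 29.1 kcal/mol at PBE0-D3(BJ)/def2-TZVP, 36.0 kcal/mol at ωB97X-D/def2-TZVP and 33.1 kcal/mol at ωB97M-V/def2-TZVP. The blind forecast of 28.0 kcal/mol for the barrier in free energy (harmonic, 1 M) above the separated molecules at ωB97M-V/def2-TZVP//B3LYP-D3(BJ)/def2-SVP in the gas phase lies 5.1 kcal/mol under the calculated value.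

Last question: how far have the bonds come at the saddle point? By bond order is meant the Wiberg bond order in the IAO basis, by charge the IAO charge, at B3LYP-D3(BJ)/def2-SVP. The two forming bonds show a C1-C9 bond order of 0.39 at the transition state and a C8-C6 bond order of 0.22. The alkyne carbons show a C6-C9 bond order of 2.34, and the ring of partner A has a C2-C4 bond order of 1.44. C1-C9 has made 38% of its change in bond order, and C8-C6 has made 24% of its change in bond order. The two forming bonds have made 31% of their change in bond order on average, with a synchronicity of 0.76 at the transition state. The blind forecast that the transition state would be central does not hold: this is an early transition state.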